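The bonds to make we read off `CCC(=O)[N-:5][N+:8](C)=[CH2:6].NC(=O)[CH:3]=[CH2:9]>>CCC(=O)[N:5]1[N:8](C)[CH2:6][C@@H:3](C(N)=O)[CH2:9]1`: C6-C3 and N5-C9 are the two new bonds. As drawn, no bond comes apart entirely. C6-N8 drops to a single bond, and C3-C9 drops to a single bond. As drawn, from left to right, this step is a 1,3-dipolar cycloaddition of an azomethine imine to an alkene.

On the left, N5 carries the formal negative charge and the propanoyl group, N8 carries the formal positive charge and a methyl group, and C6 is a methylene end joined to N8 by a double bond. In the alkene, C3 bears the carbamoyl group and C9 is the methylene end. On the right, the formal charges are gone, and N5, N8, C6, C3 and C9 make up a ring of five atoms. The carbamoyl group stays on C3, the propanoyl group on N5 and the methyl group on N8.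

We take the transition state that is exo, with the carbonyl of the carbamoyl group s-trans to the reacting C3-C9 double bond. Its structure and the minima on both sides were optimised at B3LYP-D3(BJ)/def2-SVP, and every other level we use today is a single point on those geometries. What does the barrier come to at each of these levels? How far does the number differ from level to level, with the structures held as they are? What does the dispersion term contribute on its own? And what is the reaction energy at each level?

We write the convention on the board. Here the level is B3LYP-D3(BJ)/def2-SVP in the gas phase, energies are told in electronic energy and a barrier is measured from the separated molecules, save where something else is named.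

We take the shifts before the barriers. Set against B3LYP-D3(BJ)/def2-SVP, B3LYP/6-31G(d)//B3LYP-D3(BJ)/def2-SVP raises the barrier, counted from the separated molecules, by 9.9 kcal/mol; both barriers are in electronic energy in the gas phase. Then we look at the dispersion term alone: at B3LYP-D3(BJ)/def2-SVP, in electronic energy, the D3(BJ) dispersion term lowers the barrier, counted from the separated molecules, by 10.0 kcal/mol. Last on the board, set against B3LYP-D3(BJ)/def2-SVP, M06-2X/def2-TZVP//B3LYP-D3(BJ)/def2-SVP raises the barrier, counted from the separated molecules, by 4.9 kcal/mol; both barriers are in electronic energy in the gas phase.

Now the barriers themselves, in the same order of levels, with the geometry's own level at the head. For this saddle point, keeping the structures of the saddle point and of the minima on both sides as B3LYP-D3(BJ)/def2-SVP gave them, the barrier in electronic energy above the separated molecules in the gas phase is 3.6 kcal/mol at B3LYP-D3(BJ)/def2-SVP, 13.5 kcal/mol at B3LYP/6-31G(d), 13.6 kcal/mol at B3LYP/def2-SVP and 8.5 kcal/mol at M06-2X/def2-TZVP.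

Now the reaction energies, again with the geometry's own level at the head. For the step as drawn, the calculation has a reaction energy that comes to -48.1 kcal/mol in electronic energy between the separate, relaxed molecules of the two sides at B3LYP-D3(BJ)/def2-SVP in the gas phase. With the geometries held, we write down a reaction energy that comes to -39.0 kcal/mol in electronic energy between the separate, relaxed molecules of the two sides at B3LYP/6-31G(d)//B3LYP-D3(BJ)/def2-SVP in the gas phase. Beside it stands a reaction energy that comes to -39.6 kcal/mol in electronic energy between the separate, relaxed molecules of the two sides at B3LYP/def2-SVP//B3LYP-D3(BJ)/def2-SVP in the gas phase. And the bottom line of the board carries a reaction energy that comes to -47.3 kcal/mol in electronic energy between the separate, relaxed molecules of the two sides at M06-2X/def2-TZVP//B3LYP-D3(BJ)/def2-SVP in the gas phase.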